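`CC[N+:9](=[CH2:7])[O-:6].C[C:2](C)=[N:3]C(F)(F)F`

Look at the ring of five atoms in which the bonds change: C7, N9, O6, N3 and C2. Here is the step as drawn: `CC[N+:9](=[CH2:7])[O-:6].C[C:2](C)=[N:3]C(F)(F)F>>CC[N:9]1[CH2:7][C:2](C)(C)[N:3](C(F)(F)F)[O:6]1`. As drawn, from left to right, this step is a 1,3-dipolar cycloaddition of a nitrone to an imine. This way round is computed here as a rival to the other one; whether partners of these two kinds take it in an experiment is not said here. Partner A is `[CH2:7]=[N+:9]([O-:6])CC`, which bears O6, C7 and N9, and partner B is `C[C:2](C)=[N:3]C(F)(F)F`, which bears C2 and N3.

Now read the drawing with me. C7 has to bond to C2 and O6 has to bond to N3, so two bonds form. C7-N9 and C2-N3, both double as drawn, each drop to a single bond. What sits on these atoms? C2 carries two methyl groups, N3 the trifluoromethyl group, N9 an ethyl group, and C7 is a methylene end. Keep two questions in mind: do the two new bonds grow at the same pace, and what does it cost to bring these partners into shape?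

Go to the transition state, here the exo one. The optimised structure has C7-C2 at 1.79 Å and O6-N3 at 2.23 Å at the transition state. Compare the finished ring: C7-C2 measuring 1.58 Å at the product end of the path and O6-N3 measuring 1.47 Å. By bond order is meant the Wiberg bond order in the IAO basis, by charge the IAO charge, at B3LYP-D3(BJ)/def2-SVP. How far has each new bond come? C7-C2 has made 69% of its change in bond order at the transition state, and O6-N3 has made 34% of its change in bond order. Along the path O6-N3 lags behind C7-C2. Does the path break into separate stages? Along the path the bonds change in one stage. And where on the path do you stand at this point? The saddle point is central, and the two forming bonds have made 51% of their change in bond order on average at the transition state.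

Which partner gives electrons? Partner A has given up 0.23 e of charge at the transition state, and partner B has taken up 0.23 e of charge at the transition state.

Now for the energy. Energies are given in electronic energy at ωB97M-V/def2-TZVP//B3LYP-D3(BJ)/def2-SVP in the gas phase, unless something else is named, and a barrier is counted from the complex of the two partners. How high is the climb? The calculation gives a barrier in electronic energy above the complex of the two partners at ωB97M-V/def2-TZVP//B3LYP-D3(BJ)/def2-SVP in the gas phase that comes to 31.2 kcal/mol. What does it cost to bend each partner? The electronic distortion energy of partner A at B3LYP-D3(BJ)/def2-SVP in the gas phase, 19.5 kcal/mol, is smaller than that of partner B, 24.1 kcal/mol. On the other side of the ledger stands an electronic interaction energy of -28.3 kcal/mol between the two distorted partners at the transition state at B3LYP-D3(BJ)/def2-SVP in the gas phase. And where does the step end? Its two ends are separated by a reaction energy in electronic energy between the minima at the two ends of the path at ωB97M-V/def2-TZVP//B3LYP-D3(BJ)/def2-SVP in the gas phase that comes to 14.1 kcal/mol.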